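`COC(=O)[C@@H]1C[C@H:2]2[N:9]=[N:8][C@:4]1(C)[N:5]=[N:1]2>>COC(=O)[C@@H]1C[CH:2]=[N:9][N:8]=[C:4]1C.[N:1]#[N:5]`

`CC(=O)N[C@H]1C[C@@H:2]2[N:9]=[N:8][C@@:4]1(C)[N:5]=[N:1]2>>CC(=O)N[C@H]1C[CH:2]=[N:9][N:8]=[C:4]1C.[N:1]#[N:5]`

Taken from left to right as drawn, each of the two reactions is a retro-Diels-Alder loss of dinitrogen from the bridged adduct of an azine and an alkene or allene.

One group separates the two reactions: the methoxycarbonyl member has a methoxycarbonyl group on a ring carbon, and the acetamido member has an acetamido group on that ring carbon. The methoxycarbonyl group is bound there through its carbonyl carbon, the acetamido group through its nitrogen. On the left-hand side of each reaction stands one bridged molecule with three bridges between two ring-junction carbons: two bridges are pairs of double-bonded nitrogens, and the third is a pair of carbons. The ring-junction carbons are C2, which bears a hydrogen, and C4, which bears a methyl group; N9 and N8 form one nitrogen bridge, N5 and N1 the other. On the right-hand side stand two molecules: a six-membered ring with two nitrogens in it, and dinitrogen. The ring holds C2, N9, N8 and C4 in a row, and the dinitrogen is N1 and N5. In both members the C4-N5 and N1-C2 bonds are gone. C4-N8 and C2-N9 rise to double bonds, N9-N8 drops to a single bond, and N5-N1 rises to a triple bond. On each side the changed group stands on the ring carbon bonded to C4, next to an atom whose bonds change; a methylene carbon links that ring carbon to C2.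

Reaction energies are ranked with their signs, the more negative being the lower, and not ranked at 1.0 kcal/mol or less apart; reactants and products keep their gas-phase structures, and the solvent model is applied to these in a single-point calculation; right-hand side less left-hand side, taken between the separate, relaxed molecules of the two sides: that is either member's reaction energy; the four reaction energies are electronic energies, computed at B3LYP-D3(BJ)/def2-SVP. The methoxycarbonyl member's reaction energy in the gas phase amounts to -33.6 kcal/mol, the acetamido member's to -32.1 kcal/mol; the methoxycarbonyl member's reaction energy is the lower of the two, by 1.5 kcal/mol. In a conductor-like polarizable continuum model of acetonitrile, -34.0 kcal/mol is computed as the reaction energy of the methoxycarbonyl member, -32.2 kcal/mol as that of the acetamido member: the methoxycarbonyl member is lower in reaction energy by 1.8 kcal/mol. On paper, the acetamido member's reaction forwards and the methoxycarbonyl member's backwards add up to an exchange, whose energy is the acetamido member's reaction energy less the methoxycarbonyl member's. The methoxycarbonyl member's reaction energy shifts by -0.4 kcal/mol between the gas phase and the conductor-like model of acetonitrile; the acetamido member's shifts by -0.1 kcal/mol; the difference reads +1.5 kcal/mol in the gas phase and +1.8 kcal/mol in the conductor-like model of acetonitrile and so changes by 0.3 kcal/mol. In this class, where 416 pairs of 385 reactions are counted, the median sizes are 2.4 kcal/mol for the shift of a reaction energy and 0.3 kcal/mol for the change of a difference; in eight pairs out of ten the change stays at 0.7 kcal/mol or less; of 191 pairs with a lower member in the gas phase, that member is still the lower in the conductor-like model of acetonitrile in 157, the other one in none, and the call is too close in 34; this pair is one of the pairs counted for the class. For one more pair from the class, estimate the difference in the conductor-like model of acetonitrile by the one in the gas phase; eight times out of ten the two lie within 0.7 kcal/mol; the ranking is kept in 157 of 191 ranked pairs; a difference changes by 0.3 kcal/mol in the median, a reaction energy on its own shifts by 2.4 kcal/mol: at least twice as much; whether the continuum model is right in itself, these counts do not say. This pair's own difference changes by 0.3 kcal/mol between the two settings, within the rule's 0.7 kcal/mol; the methoxycarbonyl member stays the lower member, in the gas phase and in the conductor-like model of acetonitrile.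

How often such an estimate holds was counted on some computed cases of the class; for further cases it may hold less often.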